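`CCC(=O)[N-:3][N+:2](C)=[CH2:6].C[C:4]#[C:7]CO`

I start with the groups at the reacting atoms. C6 is a bare methylene on the positive N2, and N2 also carries a methyl group. N3 holds the negative charge and is bonded to a carbonyl carbon. On the alkyne, C4 carries a methyl group and C7 a hydroxymethyl group. Here is the step: `CCC(=O)[N-:3][N+:2](C)=[CH2:6].C[C:4]#[C:7]CO>>CCC(=O)[N:3]1[N:2](C)[CH2:6][C:7](CO)=[C:4]1C`. As drawn, from left to right, this step is a 1,3-dipolar cycloaddition of an azomethine imine to an alkyne. C6-C7 forms. N3-C4 forms. The product holds a five-membered ring.

What would a forecaster make of this? The forecaster reasoned that the carbonyl on N3 would temper the dipole. It thought the alkyne was unactivated, with only mild donors on C4 and C7. The forecaster expected an internal alkyne to push the barrier up, and it reasoned that bending the linear alkyne would cost energy too. The forecaster reasoned that trading pi bonding for two sigma bonds would release much heat. It expected the partial loss of amide stabilisation to trim that gain.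

Now I need a height. What follows is electronic energy at ωB97M-V/def2-TZVP on geometries from B3LYP-D3(BJ)/def2-SVP in the gas phase, with each barrier counted from the separated molecules, wherever nothing else is named. The calculation gives a 14.3 kcal/mol barrier at ωB97M-V/def2-TZVP//B3LYP-D3(BJ)/def2-SVP in the gas phase, in electronic energy, above the separated molecules. The blind forecast of 17.0 kcal/mol for the barrier in electronic energy above the separated molecules at ωB97M-V/def2-TZVP//B3LYP-D3(BJ)/def2-SVP in the gas phase lies 2.7 kcal/mol over the calculated value.

I move along the kinds of energy, one at a time. The next rung is a 15.6 kcal/mol barrier at ωB97M-V/def2-TZVP//B3LYP-D3(BJ)/def2-SVP in the gas phase, in electronic energy with zero-point energy, above the separated molecules. Then comes a 15.0 kcal/mol barrier at ωB97M-V/def2-TZVP//B3LYP-D3(BJ)/def2-SVP in the gas phase, in enthalpy, above the separated molecules.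

The free energy of activation is the free-energy gap between the saddle point and its starting state, and it is the quantity that enters a rate. I write down a 30.1 kcal/mol barrier at ωB97M-V/def2-TZVP//B3LYP-D3(BJ)/def2-SVP in the gas phase, in free energy (harmonic, 1 atm), above the separated molecules. Treating the soft modes with care brings me to a 29.8 kcal/mol barrier at ωB97M-V/def2-TZVP//B3LYP-D3(BJ)/def2-SVP in the gas phase, in free energy (low modes after Grimme, 1 atm), above the separated molecules. I switch the standard state next and find a 28.2 kcal/mol barrier at ωB97M-V/def2-TZVP//B3LYP-D3(BJ)/def2-SVP in the gas phase, in free energy (harmonic, 1 M), above the separated molecules. Both changes at once leave a 27.9 kcal/mol barrier at ωB97M-V/def2-TZVP//B3LYP-D3(BJ)/def2-SVP in the gas phase, in free energy (low modes after Grimme, 1 M), above the separated molecules.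

Now the zero of the count. The two partners can settle into a complex, and that minimum is a starting point of its own. From it I read an 18.0 kcal/mol barrier at ωB97M-V/def2-TZVP//B3LYP-D3(BJ)/def2-SVP in the gas phase, in electronic energy, above the complex of the two partners. The same zero with low modes treated gives me an 18.9 kcal/mol barrier at ωB97M-V/def2-TZVP//B3LYP-D3(BJ)/def2-SVP in the gas phase, in free energy (low modes after Grimme, 1 atm), above the complex of the two partners. Counted from the complex of the two partners the barrier in electronic energy at B3LYP-D3(BJ)/def2-SVP in the gas phase is 7.5 kcal/mol higher than counted from the separated molecules. One caution: in a basis of this size each partner borrows the other's basis functions once the two are close, which lowers the complex and the transition state by a few kcal/mol against the separated molecules (basis-set superposition).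

Where does the step lead? The path ends with a reaction energy of -52.4 kcal/mol at ωB97M-V/def2-TZVP//B3LYP-D3(BJ)/def2-SVP in the gas phase, in electronic energy, between the minima at the two ends of the path. The optimisation method has a reaction energy of -50.0 kcal/mol at B3LYP-D3(BJ)/def2-SVP in the gas phase, in electronic energy, between the minima at the two ends of the path. I also note a reaction energy of -64.2 kcal/mol at ωB97M-V/def2-TZVP//B3LYP-D3(BJ)/def2-SVP in the gas phase, in electronic energy, between the separate, relaxed molecules of the two sides. The blind forecast of -42.0 kcal/mol for the reaction energy in electronic energy between the separate, relaxed molecules of the two sides at ωB97M-V/def2-TZVP//B3LYP-D3(BJ)/def2-SVP in the gas phase lies 22.2 kcal/mol over the calculated value.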